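How far along its path does the saddle point of this step lie, and does the step go with the others of its class?

Let us go slowly and begin with the bonds in the reaction as drawn, `C[C:5]1=[CH:1][C:4](=O)[C@@:7]1(C)Cc1ccccc1>>C/[C:5]([CH:1]=[C:4]=O)=[C:7](\C)Cc1ccccc1`: C4-C7 breaks, C4-C1 rises to a double bond, C5-C7 rises to a double bond, and C1-C5 drops to a single bond.

The step drawn here, read from left to right, is an electrocyclic ring opening of a cyclobutenone to a vinylketene.

Count those changes once more. One bond breaks, no bond forms between atoms that were apart, and three bonds change their order. Every one of these bonds runs between carbon atoms, and the carbon-oxygen bond at C4 stays a double bond on both sides.

Now read the reactant, `C[C:5]1=[CH:1][C:4](=O)[C@@:7]1(C)Cc1ccccc1`, atom by atom. It holds a four-membered ring made of carbon alone, and its benzene ring stands outside that ring. Walk round the four-membered ring from the carbonyl carbon. C4 carries the oxygen and is bonded to C1 and C7. C1 carries one hydrogen and is joined to C5 by the ring's double bond. C5 carries a methyl group and is bonded to C7, which closes the ring. C7 carries two groups of its own, a methyl group and a benzyl group, and it is the one stereocentre of the reactant as drawn.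

The product, `C/[C:5]([CH:1]=[C:4]=O)=[C:7](\C)Cc1ccccc1`, has the same atoms in an open chain. C4 now stands at the end of that chain, with a double bond to oxygen and a double bond to C1. C1 still carries its hydrogen and is joined to C5 by a single bond. C5 keeps its methyl group and is joined to C7 by a double bond. C7 keeps both its methyl group and its benzyl group, and it is a stereocentre no longer.

So the methyl groups sit on C5 and C7, the benzyl group sits on C7, and C1 and C4 carry no carbon substituent outside the four reacting atoms. A path runs from the saddle point down to these two structures, one at each end.

Counted from the minimum at the reactant end of the path, the energies are electronic, at B3LYP-D3(BJ)/def2-SVP in the gas phase; how far a bond has come is measured by the share made of its change in Wiberg bond order from end to end of the path.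

The barrier comes to 28.6 kcal/mol, the reaction energy to +2.8 kcal/mol.

At the saddle point C4-C7 measures 2.14 Å (bond order 0.38).

60%: so far the breaking bond has come at the saddle point; over 632 steps of the class, computed alike, the median is 59%, and the middle eight tenths run from 56% to 63%: this step lies inside that span.

Up to a reaction energy of -1.5 kcal/mol, their median, these steps make up the half with the lower reaction energies, with saddle points at a median of 58%; the other half at 60%: in this class the bonds have come less far at the saddle points of the steps with the lower reaction energies; this step is of the half with the higher reaction energies.

From class to class: of the 87 classes computed alike, the third whose median reaction energies are the most downhill (-107.9 kcal/mol to -31.5 kcal/mol) has its classes' saddle points at a median of 27%, the middle third 39%, the third at the uphill end (-9.5 kcal/mol to +39.7 kcal/mol) 51%; this step's class, at -1.5 kcal/mol, is of the last third; for related steps textbooks know this direction, the more downhill the earlier the saddle point, as the Hammond postulate.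

Within 4 points of the median of this step's class: there lie eight of ten or more of its steps, and so much a next step of the class has to allow for; less far the lower that next step's reaction energy.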